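Note to self, read the drawing: `CO/[C:9](=[N:1]\C)[N-:7][N+:5]#[C:2]C1CCC1>>CO[c:9]1[n:1](C)[c:2](C2CCC2)[n:5][n:7]1`. C2 carries a cyclobutyl group and N1 carries a methyl group; C9, the carbon next to N1, carries a methoxy group. As drawn, from left to right, this step is a ring closure of an N-imidoyl nitrile imine to a 4H-1,2,4-triazole. The reactant is an open chain. C2 is triple-bonded to N5, which holds a formal plus charge; N5 is joined to N7, which holds a formal minus charge; N7 has a single bond to C9, and C9 has a double bond to N1. C2 and N1 are the two ends of that chain, and the new bond is C2-N1. With the product ring written in alternating single and double bonds, C9-N1 drops to a single bond, N7-C9 rises to a double bond, and C2-N5 drops to a double bond. The product holds a five-membered ring of three nitrogens and two carbons. N1 now bears its methyl group and two ring carbons, C2 now bears its cyclobutyl group and two ring nitrogens, and the formal charges on N5 and N7 are gone. Counted from the reactant at its lowest located minimum: electronic energies, gas phase, geometries from B3LYP-D3(BJ)/def2-SVP throughout. This step's barrier reads 5.4 kcal/mol at B3LYP/def2-SVP and 5.9 kcal/mol at B3LYP-D3(BJ)/def2-SVP, a move by +0.5 kcal/mol. In its class 65 steps are computed alike, median move -1.5 kcal/mol; eight of ten are found in the span from -1.7 kcal/mol to -1.1 kcal/mol: this step lies over the upper end of that span. The barrier at B3LYP-D3(BJ)/def2-SVP of a next step computed alike is estimated by its barrier at B3LYP/def2-SVP with the class's median added, give or take 0.4 kcal/mol: the sum lay that near in eight of ten or more of the steps counted. Before anything is added, this step's two barriers stand 0.5 kcal/mol apart; the sum with the median, 3.9 kcal/mol, is 2.0 kcal/mol off, outside the allowance; on this step the median added makes the miss larger, not smaller. This step belongs to the 65 steps counted.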